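One bond has to be made and two have to be broken in `CC(=O)N(C)[CH2:1][CH2:9][Se@@:4](C)=[O:2]>>CC(=O)N(C)[CH:1]=[CH2:9].C[Se:4][OH:2]`: H1-O2 forms, H1-C1 breaks and C9-Se4 breaks. As drawn, from left to right, this step is a selenoxide syn elimination.

We take the board slowly and start on the left, where the reactant without labels is `CC(=O)N(C)CC[Se@@](C)=O`. An amide nitrogen carries an acetyl group, a methyl group and a two-carbon chain. C1 is the chain carbon bonded to that nitrogen. It is a methylene carbon, and H1 is one of its two hydrogens. C9 is the other methylene carbon, and it is bonded to Se4. Se4 carries a methyl group and, by a double bond as drawn, the oxygen O2. So the oxygen that receives H1 stands on selenium, and H1 stands on the carbon next to the one bonded to selenium.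

Now the right side, where we find two molecules. The first is `[CH2:9]=[CH:1]N(C)C(C)=O`, which contains C1 and C9. C1-C9 rises to a double bond. The second is `C[Se:4][OH:2]`, which contains Se4, its methyl group, O2 and H1. In this molecule the former H1 is bonded to O2, and O2 is bonded to Se4 by a single bond. The acetyl and methyl groups on nitrogen appear on the right as they do on the left.

We want to follow these atoms along the computed path, from the reactant end to the product end, and two conventions go on the board for that. The level is B3LYP-D3(BJ)/def2-SVP in the gas phase and the energies are given in electronic energy, unless something else is named; a barrier is counted from the minimum at the reactant end of the path. Bond orders are Wiberg bond orders in the IAO basis and charges are IAO charges.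

Along the path the bonds change in one stage. Where does the transition state lie? The transition state comes at 41% of the stretch of the path in which the bonds change. The atoms to watch at this saddle point are H1, C1, O2, C9 and Se4: at 41% of the stretch of the path in which the bonds change the electronic energy at B3LYP-D3(BJ)/def2-SVP in the gas phase is 18.0 kcal/mol above the minimum at the reactant end of the path, with H1-O2 at 1.24 Å (bond order 0.45), H1-C1 at 1.38 Å (0.44), C9-Se4 at 2.37 Å (0.53).

How far have the bond changes come at this transition state? Judged by how far the bond changes have come at the transition state, 48% on average (under 40% early, over 60% late), the transition state is central; the per cent of the stretch says where it lies on the way, which is another measure.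

How high is the barrier at this saddle point? It comes out as an 18.0 kcal/mol barrier in electronic energy above the minimum at the reactant end of the path at B3LYP-D3(BJ)/def2-SVP in the gas phase. Beside it stands a 24.9 kcal/mol barrier in electronic energy above the minimum at the reactant end of the path at ωB97M-V/def2-TZVP//B3LYP-D3(BJ)/def2-SVP in the gas phase.

Then we turn again to H1-O2, H1-C1 and C9-Se4: at 98% of the stretch of the path in which the bonds change the electronic energy at B3LYP-D3(BJ)/def2-SVP in the gas phase is 2.3 kcal/mol above the minimum at the reactant end of the path, with H1-O2 at 0.98 Å (bond order 0.81), H1-C1 at 1.97 Å (0.06), C9-Se4 at 2.79 Å (0.12).

At 98% of that stretch the path is not yet at its end: the energy there lies 15.4 kcal/mol above the minimum at the product end of the path. The calculation gives a reaction energy in electronic energy between the minima at the two ends of the path at B3LYP-D3(BJ)/def2-SVP in the gas phase that comes to -13.1 kcal/mol.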